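`C[S@:8]([CH2:7][C:4](C=O)=[CH2:1])=[O:9]>>C[S:8][O:9][CH2:1][C:4](C=O)=[CH2:7]`

`COC(OC)[C:4](=[CH2:1])[CH2:7][S@@:8](C)=[O:9]>>COC(OC)[C:4]([CH2:1][O:9][S:8]C)=[CH2:7]`

Taken from left to right as drawn, each of the two reactions is a [2,3]-sigmatropic rearrangement of an allylic sulfoxide or selenoxide (the Mislow-Evans type).

Same in both, the formyl member and the dimethoxymethyl member: the labelled atoms C1, C4, C7, S8 and O9, plus the methyl group on S8. Left-hand side of each reaction: a sulfoxide. S8 carries that methyl group, a double bond to O9 and a single bond to C7; C7 is a methylene joined to C4, and C4 is double-bonded to the terminal methylene C1. Right-hand side: S8 holds the methyl group and O9 by single bonds, O9 is bonded to C1, C1 is a methylene on C4, and C4 is double-bonded to the terminal methylene C7. Bond changes, left to right: C1-O9 forms and C7-S8 breaks. S8-O9 drops to a single bond, C1-C4 drops to a single bond, and C4-C7 rises to a double bond. S8 is drawn as a stereocentre on the left and as none on the right. The one changed group is the substituent on C4: formyl in the formyl member, dimethoxymethyl in the dimethoxymethyl member. On both sides it sits on C4, an atom whose two carbon-carbon bonds change, next to C1 and C7, the carbon ends of the bond that forms and the bond that breaks.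

The structures of reactants and products were optimised once, at B3LYP-D3(BJ)/def2-SVP, and both levels use them; what is compared throughout is the electronic reaction energy in the gas phase; for both members the reaction energy is taken between the reactant and the product, each at its lowest located minimum, right-hand side less left-hand side; which member has the lower, that is the more negative, reaction energy is said only for differences above 1.0 kcal/mol.

For the reaction energy at M06-2X/def2-TZVP the calculation returns 1.6 kcal/mol for the formyl member and -0.9 kcal/mol for the dimethoxymethyl member; the two differ by 2.5 kcal/mol, with the dimethoxymethyl member the lower.

At ωB97M-V/def2-TZVP, 3.5 kcal/mol is computed as the reaction energy of the formyl member, 0.7 kcal/mol as that of the dimethoxymethyl member; the two differ by 2.8 kcal/mol, with the dimethoxymethyl member the lower.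

Subtracting the formyl member's reaction energy from the dimethoxymethyl member's gives the energy of a formal exchange: the dimethoxymethyl member's reaction forwards, the formyl member's backwards.

Between M06-2X/def2-TZVP and ωB97M-V/def2-TZVP the shifts in reaction energy are +1.9 kcal/mol for the formyl member, +1.6 kcal/mol for the dimethoxymethyl member; with its sign, the difference is -2.5 kcal/mol before and -2.8 kcal/mol after the change, 0.3 kcal/mol apart.

Within the class (155 counted pairs from 130 reactions), the median sizes are 1.7 kcal/mol for the shift of a reaction energy and 0.3 kcal/mol for the change of a difference; in eight pairs out of ten the change stays at 0.5 kcal/mol or less; 96 pairs can be ranked at M06-2X/def2-TZVP, and at ωB97M-V/def2-TZVP the ranking is unchanged in 83, reversed in none and lost, as too close, in 13; this pair was itself counted for the class.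

On a further pair from this class, take the difference at ωB97M-V/def2-TZVP to be its value at M06-2X/def2-TZVP: within 0.5 kcal/mol of that value eight times out of ten; in 83 of the 96 ranked pairs the lower member stays the same; for a single reaction energy the median shift is 1.7 kcal/mol: at least twice a difference's 0.3 kcal/mol; the counts compare one setting with the other and give no verdict on either level.

The rule, applied to this pair, misses by 0.3 kcal/mol, within the 0.5 kcal/mol allowed; the dimethoxymethyl member stays the lower member, at M06-2X/def2-TZVP and at ωB97M-V/def2-TZVP.

How often such an estimate holds was counted on some computed cases of the class; for further cases it may hold less often.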